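`O=[S@:3]1[CH2:8][C:4](c2ccncc2)=[CH:6][CH2:9][O:7]1`

C8-S3 and C9-O7 are the two bonds that have to break in `O=[S@:3]1[CH2:8][C:4](c2ccncc2)=[CH:6][CH2:9][O:7]1>>O=[S:3]=[O:7].c1cc([C:4](=[CH2:8])[CH:6]=[CH2:9])ccn1`. As drawn, from left to right, this step is a retro-hetero-Diels-Alder loss of sulfur dioxide from a sultine to a diene. The reactant `O=[S@:3]1[CH2:8][C:4](c2ccncc2)=[CH:6][CH2:9][O:7]1` is built on a ring of six atoms, running S3, C8, C4, C6, C9, O7 and back to S3. Sulfur atom S3 holds C8 on one side, the ring oxygen O7 on the other, and a doubly bonded oxygen outside the ring, and it is drawn as a stereocentre. C8 and C9 are both methylene carbons with two hydrogens each: C8 is bonded to sulfur and C9 to oxygen. The carbon-carbon double bond of the ring is C4-C6. C6 carries one hydrogen, and C4 carries the one substituent, a pyridine ring joined through the carbon opposite its nitrogen. None of the bonds of that pyridine ring changes in this step, and it stays on C4. As C8-S3 breaks, C8-C4 rises to a double bond. As C9-O7 breaks, C6-C9 rises to a double bond. C4-C6 drops to a single bond, and O7-S3 rises to a double bond. The six-membered ring is gone, and two molecules stand in its place: sulfur dioxide `O=[S:3]=[O:7]`, in which S3 now bears two doubly bonded oxygens, and the diene `[CH2:9]=[CH:6][C:4](=[CH2:8])c1ccncc1`, which has methylene ends at C8 and C9. On geometries from B3LYP-D3(BJ)/def2-SVP throughout: electronic energies in the gas phase, with barriers from the reactant at its lowest located minimum. The transition state computed for this step is the exo one; the endo one lies lower in energy. This step's barrier is 26.7 kcal/mol at M06-2X/def2-TZVP and 25.9 kcal/mol at ωB97M-V/def2-TZVP: it moves by -0.8 kcal/mol. In its class, 96 steps computed alike, the same change comes to -0.4 kcal/mol in the median and to between -0.9 kcal/mol and +0.4 kcal/mol in eight of ten: this step lies inside that span. A small median move, -0.4 kcal/mol: what counts on a next step of this class computed alike is the allowance, 0.8 kcal/mol around the barrier at M06-2X/def2-TZVP with the median added: it held in eight of ten or more of these steps. For this step the sum is 26.3 kcal/mol and the barrier at ωB97M-V/def2-TZVP 25.9 kcal/mol: 0.4 kcal/mol apart, within the allowance; with nothing added the two barriers lie 0.8 kcal/mol apart; this step is itself among the 96 steps counted.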